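What sits on the reacting atoms of these two molecules? In `[H]/[N:3]=[CH:6]/C` C6 is doubly bonded to N3, which carries one hydrogen, and C6 itself carries a methyl group and one hydrogen. That hydrogen is named H6 in `[H]/N=[CH:6]/C`. In `C[C:9](=[NH:7])[CH3:8]` C9 is doubly bonded to N7, which also carries one hydrogen. C9 carries two methyl groups; C8 is the carbon of one of them, and H8 is one of its hydrogens.

Which bonds does each channel change? Channel 1 is drawn as `[H]/N=[CH:6]/C.C[C:9](C)=[NH:7]>>[H]/N=[C:6](/C)[NH:7][CH:9](C)C`. Between these two sides, C6-H6 breaks, C9-H6 forms, N7-C6 forms, and C9-N7 drops to a single bond. The atoms C6, H6, C9 and N7 form a ring of four at the transition state. In the product, `[H]/N=[C:6](/C)[NH:7][CH:9](C)C`, C6 keeps its double bond to nitrogen and carries N7 in place of H6.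

Channel 2 is drawn as `[H]/[N:3]=[CH:6]/C.C[C:9](=[NH:7])[CH3:8]>>C[C:9]([NH:7][CH:6](C)[NH2:3])=[CH2:8]`. Here C8-H8 breaks, H8-N3 forms, and N7-C6 forms. C8-C9 rises to a double bond, C9-N7 drops to a single bond, and C6-N3 drops to a single bond. The atoms C8, H8, N3, C6, N7 and C9 form a ring of six at the transition state. In the product, `[CH2:8]=[C:9](C)[NH:7][CH:6](C)[NH2:3]`, N7 stands between C6 and C9, and C8 is a methylene end.

What would one expect from these two rings? The forecaster reasoned that a ring of four would be tight. It reasoned that the angles at the shifting hydrogen would be badly bent. The forecaster pictured the ring of six with an easy geometry. It thought that H8 would go to a nitrogen lone pair. The forecaster argued that breaking a methyl carbon-hydrogen bond would cost something. It judged that the new double bond at C8 would give compensation. The forecaster expected that channel 2 would have the lower barrier and that a gap of a definite size would separate the two.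

How high are the two barriers? Barriers are counted from the separate reactants, each as the data set optimised it on its own; unless something else is named they are given in electronic energy, in the gas phase, at B3LYP-D3/TZVP. The energies are the RGD1 data set's own, at B3LYP-D3/TZVP; the set assigned each saddle point to its reaction with a trained classifier and reports no path followed from any of them at a DFT level; bond orders and charges are ours, at B3LYP-D3(BJ)/def2-SVP on the data set's geometries. The blind forecast that channel 2 would have the lower barrier holds: the barrier in electronic energy at B3LYP-D3/TZVP in the gas phase (above the separate reactants, each as the data set optimised it on its own) on channel 1, 71.4 kcal/mol, is higher than that on channel 2, 31.0 kcal/mol. Next, the size of the gap: the blind forecast of 12.0 kcal/mol for the gap by which channel 2 would lie below the other, both barriers taken in electronic energy at B3LYP-D3/TZVP in the gas phase (above the separate reactants, each as the data set optimised it on its own), came out 28.4 kcal/mol too small.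

What do the saddle points look like? By bond order is meant the Wiberg bond order in the IAO basis, at B3LYP-D3(BJ)/def2-SVP on the data set's geometries. In the ring of four the calculation finds lengths of 1.47 Å for C9-H6 and 1.86 Å for N7-C6 and 1.30 Å for C6-H6 at the transition state of channel 1. On how far each has come: C9-H6 has made 35% of its change in bond order, N7-C6 has made 41% of its change in bond order, and C6-H6 has made 47% of its change in bond order.

And the ring of six? The optimised structure has lengths of 1.17 Å for H8-N3 and 2.42 Å for N7-C6 and 1.61 Å for C8-H8 at the transition state of channel 2. Bond by bond, H8-N3 has made 65% of its change in bond order, N7-C6 has made 25% of its change in bond order, and C8-H8 has made 70% of its change in bond order. Within this ring, at the transition state of channel 2, N7-C6 is less advanced than H8-N3, and at the transition state of channel 2, N7-C6 is less advanced than C8-H8.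

What can be said of the outcome? In the calculation, the barrier in electronic energy at B3LYP-D3/TZVP in the gas phase (above the separate reactants, each as the data set optimised it on its own) of channel 2 lies 40.4 kcal/mol below that of channel 1. No winner is named among these channels: the data set holds further channels from this reactant that are not told here.

What of the two products? As computed, the reaction energy in electronic energy at B3LYP-D3/TZVP in the gas phase (between the molecules of the two sides, each as the data set optimised it on its own) on channel 1, -22.9 kcal/mol, is lower than that on channel 2, -11.9 kcal/mol.

Where do the two saddle points stand between the reactants and the product? The transition state is central in both channels.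

One forming bond belongs to both channels, and its label is N7-C6. N7-C6 at the transition state of channel 2, 2.42 Å, is longer than that bond at the transition state of channel 1, 1.86 Å, and the share of its change in bond order that N7-C6 has made at the transition state of channel 1, 41%, is larger than that at the transition state of channel 2, 25%.

How does the N7-C6 distance at the transition state go with the barrier in this pair?

In this pair the lower barrier in electronic energy at B3LYP-D3/TZVP in the gas phase goes with the longer N7-C6 distance at the transition state.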